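Let us put both molecules on the board and read what hangs on them: `CCC(C)=[C:3]=[O:8].C[C:4](F)=[C:5]=O>>CC/C(C)=[C:3]1\[O:8][C:5](=O)[C@:4]1(C)F`. In the left-hand ketene, C3 sits between O8 and a carbon that bears an ethyl and a methyl group. Those two groups stand one atom away from C3, on a carbon that forms no new bond. In the right-hand ketene, C4 is the end carbon, and it bears a methyl group and a fluorine directly. C5 sits between C4 and its own oxygen, and that oxygen stays on C5 throughout the drawing. As drawn, from left to right, this step is a [2+2] cycloaddition of two ketenes to a 4-alkylidene beta-lactone (the diketene type). The product as drawn holds a four-membered ring. That ring runs through C3, O8, C5 and C4. Two bonds form, C4-C3 and C5-O8. C4-C5 drops to a single bond, and C3-O8 drops to a single bond. In the drawn product, C3 carries a double bond to the carbon with the ethyl and methyl groups, and C4 still holds its methyl group and its fluorine.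

Let us first hear what a forecaster made of these drawings. The forecaster reasoned that C3 should be strongly electrophilic and that C4 should be the nucleophilic end. It expected C4 to attack C3 with O8 and C5 still far apart. The forecaster thought that O8 would close the ring onto C5 only once C4-C3 was largely formed. The forecaster concluded that the path would run in two stages through one saddle point. The forecaster argued that the fluorine on C4 would reduce the nucleophilicity of that carbon. It assumed that the ethyl and methyl groups of the other ketene would make C3 less electrophilic. Both effects should raise the barrier. The forecaster judged the transition state to be central because the first bond should stand at an intermediate distance while the second should still be long.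

Now we turn to the calculation and walk the path from the reactant end. The level is B3LYP-D3(BJ)/def2-SVP in the gas phase and the energies are given in electronic energy, unless something else is named; a barrier is counted from the complex of the two partners. The bond orders are of Wiberg's kind, in the IAO basis.

How high is the pass? The climb comes out as a 19.1 kcal/mol barrier in electronic energy above the complex of the two partners at B3LYP-D3(BJ)/def2-SVP in the gas phase. Right beside it stands a 19.8 kcal/mol barrier in electronic energy above the complex of the two partners at ωB97M-V/def2-TZVP//B3LYP-D3(BJ)/def2-SVP in the gas phase. Now the height: the blind forecast of 30.0 kcal/mol for the barrier in electronic energy above the complex of the two partners at B3LYP-D3(BJ)/def2-SVP in the gas phase came out 10.9 kcal/mol too high.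

Where along the path do we find the saddle point? The transition state lies at 27% of the stretch of the path in which the bonds change. The blind forecast that the transition state would be central does not hold: judged by how far the bond changes have come, the transition state is early.

How do the atoms of the ring stand once we are over the pass? We keep our eyes on the two forming contacts. At 50% of the stretch of the path in which the bonds change the electronic energy at B3LYP-D3(BJ)/def2-SVP in the gas phase is 7.1 kcal/mol above the complex of the two partners, with C4-C3 at 1.71 Å (bond order 0.75), C5-O8 at 1.96 Å (0.43).

Do C4-C3 and C5-O8 change together, or one after the other? We can ask that of the saddle point and of the whole stretch. At the saddle point, C4-C3 is further along than C5-O8 at the transition state. Over the stretch, C4-C3 is half changed at 34% of the stretch of the path in which the bonds change, and C5-O8 is half changed at 55% of that stretch. The blind forecast that C4-C3 would change before C5-O8 along the path holds: along the path C5-O8 lags behind C4-C3. As for the shape of the path, the forecast that the path would run in two stages does not hold: the path runs in one stage.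

We walk on and read the same two contacts once more, with all four ring atoms in view. At 99% of the stretch of the path in which the bonds change the electronic energy at B3LYP-D3(BJ)/def2-SVP in the gas phase is 24.8 kcal/mol below the complex of the two partners, with C4-C3 at 1.52 Å (bond order 0.94), C5-O8 at 1.41 Å (0.94). At 99% of that stretch the path is not yet at its end: the energy there lies 13.8 kcal/mol above the minimum at the product end of the path. The calculation gives a reaction energy in electronic energy between the minima at the two ends of the path at B3LYP-D3(BJ)/def2-SVP in the gas phase that comes to -38.6 kcal/mol.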